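`N#Cc1cccc([C:9]2=[C:1](C(F)(F)F)[CH2:4][O:3][C:2](=O)[CH2:5]2)c1`

C5-C2 and C4-O3 are the two bonds that have to break in `N#Cc1cccc([C:9]2=[C:1](C(F)(F)F)[CH2:4][O:3][C:2](=O)[CH2:5]2)c1>>N#Cc1cccc([C:9]([C:1](C(F)(F)F)=[CH2:4])=[CH2:5])c1.O=[C:2]=[O:3]`. No bond forms between atoms that were apart; the other changes run along bonds that already exist. C5-C9 rises to a double bond, C1-C4 rises to a double bond, O3-C2 rises to a double bond, and C9-C1 drops to a single bond.

What do the structures show about the atoms involved? The reactant `N#Cc1cccc([C:9]2=[C:1](C(F)(F)F)[CH2:4][O:3][C:2](=O)[CH2:5]2)c1` holds a six-membered ring with one oxygen in it. C9 and C1 are the two ends of the only carbon-carbon double bond of that ring. C9 carries an aryl ring that bears the cyano group, and C1 carries the trifluoromethyl group. From C1 the ring goes on to the methylene carbon C4, then to the ring oxygen O3, then to the carbonyl carbon C2, then to the methylene carbon C5, and C5 closes the ring at C9.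

What comes out of the ring? C2 holds its carbonyl oxygen and O3, so cutting C5-C2 and C4-O3 releases carbon dioxide, `O=C=O`. The other product, `[CH2:5]=[C:9]([C:1](=[CH2:4])C(F)(F)F)c1cccc(C#N)c1`, is a chain of four carbons, C5, C9, C1 and C4, with a methylene group at each end. The aryl ring stays on C9 and the trifluoromethyl group stays on C1. No bond of the aryl ring, the cyano group or the trifluoromethyl group changes as drawn.

As drawn, from left to right, this step is a retro-hetero-Diels-Alder loss of carbon dioxide from a 3,6-dihydro-2-pyranone to a diene.

What does the ring look like near the start of the stretch in which its bonds change? What follows is electronic energy at B3LYP-D3(BJ)/def2-SVP in the gas phase wherever nothing else is named, with each barrier counted from the minimum at the reactant end of the path. The bond orders are of Wiberg's kind, in the IAO basis. The atoms to look at are C5, C2, C4 and O3: at 1% of the stretch of the path in which the bonds change the electronic energy at B3LYP-D3(BJ)/def2-SVP in the gas phase is 11.2 kcal/mol above the minimum at the reactant end of the path, with C5-C2 at 1.53 Å (bond order 0.93), C4-O3 at 1.58 Å (0.86).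

Where on the path does the transition state lie? The transition state lies at 52% of the stretch of the path in which the bonds change. Judged by how far the bond changes have come, the transition state is central.

How high is the saddle point? The path crosses a barrier in electronic energy above the minimum at the reactant end of the path at B3LYP-D3(BJ)/def2-SVP in the gas phase that comes to 37.8 kcal/mol. Beside it stands a barrier in electronic energy above the minimum at the reactant end of the path at ωB97M-V/def2-TZVP//B3LYP-D3(BJ)/def2-SVP in the gas phase that comes to 43.6 kcal/mol.

What has become of the two ring bonds around the middle of the stretch? The eye goes back to the same four atoms, with C2 and O3 as the part of the ring that leaves as carbon dioxide. At 51% of the stretch of the path in which the bonds change the electronic energy at B3LYP-D3(BJ)/def2-SVP in the gas phase is 37.8 kcal/mol above the minimum at the reactant end of the path, with C5-C2 at 1.75 Å (bond order 0.63), C4-O3 at 2.17 Å (0.29). At 51% of that stretch the path is not yet at its end: the energy there lies 41.2 kcal/mol above the minimum at the product end of the path. The calculation gives a reaction energy of -3.4 kcal/mol in electronic energy between the minima at the two ends of the path at B3LYP-D3(BJ)/def2-SVP in the gas phase.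

Do C5-C2 and C4-O3 change together, or one after the other? Each of the two bonds has its own mark on the stretch: C4-O3 is half changed at 39% of the stretch of the path in which the bonds change, and C5-C2 is half changed at 60% of that stretch. Along the path C5-C2 lags behind C4-O3.

In how many stages do the bonds change? Along the path the bonds change in one stage.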